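Which bonds have to be made and broken between the labelled atoms of `COC(=O)[C:2]1=[CH:1][C@@H:6]2[C@](C)(C=O)C[C@H:8]1[O:7][C:3]2=O>>COC(=O)[C:2]1=[CH:8]C[C@@](C)(C=O)[CH:6]=[CH:1]1.O=[C:3]=[O:7]`? C6-C3 and C8-O7 break, and no two atoms that stand apart on the left are joined on the right.

What is the molecule on the left? The reactant `COC(=O)[C:2]1=[CH:1][C@H:6]2[C:3](=O)[O:7][C@@H:8]1C[C@@]2(C)C=O` is a bicyclic lactone. Its carbocycle has six ring atoms: C2, C1, C6, a quaternary carbon, a methylene carbon and C8. C6 and C8 are the bridgeheads, and a bridge of two atoms links them across that ring: C3, a carbonyl carbon, is bonded to C6, and O7 is bonded to C8. C3 and O7 are bonded to each other, and this bridge is the lactone group.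

What stands on the right? The product `COC(=O)C1=CC[C@@](C)(C=O)C=C1` is a cyclohexadiene built from the same six ring atoms. The product `O=[C:3]=[O:7]` is carbon dioxide, made of C3, O7 and the carbonyl oxygen of C3.

The step drawn here, read from left to right, is a retro-Diels-Alder loss of carbon dioxide from the bicyclic adduct of a 2-pyrone and an alkene.

What happens to the bonds that stay? As drawn, C6-C1 rises to a double bond and C2-C8 rises to a double bond, while C1-C2 drops to a single bond. The two ring double bonds of the product are joined through C1-C2. Outside the ring, O7-C3 rises to a double bond, and the carbon dioxide leaves with C3 bonded to both its oxygen atoms.

What do the reacting atoms bear? C2 carries the methyl ester group, its carbonyl carbon bonded directly to C2. C1, C6 and C8 each carry one hydrogen, on both sides of the reaction. C6 is bonded to the quaternary carbon, which carries a methyl group and a formyl group. C8 is bonded to the methylene carbon, and that carbon links it to the quaternary carbon.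

What separates the two breaking bonds, and what becomes of the stereocentres? C6-C3 is a carbon-carbon bond and C8-O7 is a carbon-oxygen bond. The reactant has stereocentres at C6, at C8 and at the quaternary carbon. In the product the quaternary carbon is the one stereocentre left, still with its methyl and formyl groups, and it stands beside C6 of a ring double bond.

At B3LYP-D3(BJ)/def2-SVP in the gas phase: electronic energies, counted from the minimum at the reactant end of the path; a bond's progress is the share made of its change in Wiberg bond order between the path's two ends. The step has a barrier of 30.1 kcal/mol and a reaction energy of -8.0 kcal/mol. The saddle point in numbers: C6-C3 1.82 Å (bond order 0.55) and C8-O7 2.16 Å (bond order 0.27).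

On the mean the two breaking bonds have come 55% of their way at the saddle point; the 246 steps of its class computed alike show a median of 54%, eight of ten between 53% and 55%: this step lies at the upper edge of that span, within a point of its end. Halved at the median of their reaction energies, -9.5 kcal/mol, these steps show a median of 54% at the saddle points of the more downhill half and of 54% in the other half: within a point of each other: in this class the two halves do not part; this step is of the less downhill half. Its class beside two others computed alike, in the order of their median reaction energies; each gives that median and the median of how far the bonds have come at the saddle points: an addition of a singlet carbene to an alkene (cyclopropanation), 40 steps: -47.4 kcal/mol, 34%; this step's class, 246 steps: -9.5 kcal/mol, 54%; an azide-tetrazole ring closure, 421 steps: +1.0 kcal/mol, 36%. In 0 of every 100 steps of this step's class the bond that stands in C6-C3's place is further along at the saddle point than the one in C8-O7's, in 100 the other way round; in 0 the two are level or no call can be made; in this step C8-O7 is the further along. On a next step of this step's class allow for one point to either side of the class's median: eight of ten or more of its steps lie within that. At the more reliable ωB97M-V/def2-TZVP the median reaction energy for the azide-tetrazole ring closure would be about -5 kcal/mol in place of +1.0 kcal/mol, so over half of the steps counted for it are downhill, not uphill.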